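`CC(=O)[C:5]1=[N:4][C@H:7](C)[CH2:9]1>>CC(=O)[C:5](/[N:4]=[CH:7]\C)=[CH2:9]`

`C[C@@H:7]1[CH2:9][C:5](CC#N)=[N:4]1>>C/[CH:7]=[N:4]\[C:5](CC#N)=[CH2:9]`

The two reactions shown share their class: either one, taken from left to right as drawn, is a four-electron ring opening of a 1-azetine.

One group separates the two drawings: the acetyl member carries an acetyl group on C5, and the cyanomethyl member carries a cyanomethyl group there. On the left-hand side of each reaction stands a four-membered ring with one nitrogen in it. Its atoms run C5, N4, C7, C9 and back to C5, with a double bond between C5 and N4. On the right-hand side stands an open chain running C9, C5, N4, C7. The bond C9-C7 breaks, and the ring is gone. C9-C5 rises to a double bond, N4-C7 rises to a double bond, and C5-N4 drops to a single bond. The changed group sits on C5 on both sides, an atom whose bonds change. In the acetyl member its carbonyl carbon is bonded straight to C5. In the cyanomethyl member a methylene carbon is bonded to C5, and the cyano group stands one carbon away from C5.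

Two reaction energies within 1.0 kcal/mol of each other are too close to call; otherwise the more negative one is named as the lower; structures are not part of the comparison: reactants and products are the gas-phase ones in both media; the level B3LYP-D3(BJ)/def2-SVP and electronic energy are common to the four reaction energies; one definition serves both members: right-hand side less left-hand side, taken between the reactant and the product, each at its lowest located minimum. The acetyl member has a reaction energy of -6.3 kcal/mol in the gas phase, the cyanomethyl member one of -5.9 kcal/mol; the two differ by 0.4 kcal/mol: too close to call. In a conductor-like polarizable continuum model of acetonitrile, -6.4 kcal/mol is computed as the reaction energy of the acetyl member, -4.8 kcal/mol as that of the cyanomethyl member, so that the acetyl member lies 1.6 kcal/mol lower. The difference, the cyanomethyl member's reaction energy less the acetyl member's, is what a formal exchange would cost or give: the cyanomethyl member's reaction forwards together with the acetyl member's backwards. On going from the gas phase to the conductor-like model of acetonitrile the reaction energy of the acetyl member shifts by -0.1 kcal/mol, the one of the cyanomethyl member by +1.1 kcal/mol; the difference was +0.4 kcal/mol and becomes +1.6 kcal/mol: a change of 1.2 kcal/mol. Within the class (313 counted pairs from 264 reactions), by size, reaction energies shift by 0.9 kcal/mol in the median and differences change by 0.4 kcal/mol; eight in ten differences change by no more than 0.8 kcal/mol; a lower member is named in the gas phase in 232 pairs; in the conductor-like model of acetonitrile that member stays lower in 218, gives way in none, and the call is too close in 14; this pair is one of the pairs counted for the class. In the case of one more pair from this class, the difference in the gas phase is kept as the estimate in the conductor-like model of acetonitrile, with 0.8 kcal/mol either way covering eight cases out of ten; the lower member stays the lower in 218 of 232 pairs that can be ranked; single reaction energies are shifted at least twice as much, 0.9 kcal/mol against 0.4 kcal/mol in the median; the 0.8 kcal/mol reflects how the differences scatter, not how accurate the continuum model is. Held against that rule, this pair's difference changes by 1.2 kcal/mol, outside the rule's 0.8 kcal/mol; in the gas phase no lower member can be named, while in the conductor-like model of acetonitrile the acetyl member lies lower.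

How often such an estimate holds was counted on some computed cases of the class; for further cases it may hold less often.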